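`C[S@@:6](=[N:5]S(=O)(=O)C(F)F)[C:1](C)(C)[CH3:8]`

Three groups sit on the sulfur S6 of the reactant: a methyl group, the nitrogen N5 and the carbon C1. N5 carries a difluoromethylsulfonyl group; C1 carries two methyl groups and a third methyl carbon, C8, and one of the three hydrogens on C8 is named H8. The step as drawn is `C[S@@:6](=[N:5]S(=O)(=O)C(F)F)[C:1](C)(C)[CH3:8]>>C[S:6][NH:5]S(=O)(=O)C(F)F.C[C:1](C)=[CH2:8]`. As drawn, from left to right, this step is a syn elimination of a sulfilimine over five centres, the nitrogen taking the beta hydrogen, giving an alkene and a sulfenamide. One molecule enters and two leave: the sulfenamide `C[S:6][NH:5]S(=O)(=O)C(F)F` and the alkene `[CH2:8]=[C:1](C)C`. S6 is drawn in the reactant as a stereocentre with a defined configuration, and its link to N5 is a double bond there and a single bond in the sulfenamide. H8 passes from C8 to N5: the H8-C8 bond breaks and the H8-N5 bond forms. The C1-S6 bond breaks, which parts the carbon skeleton from the sulfur. C1-C8 rises to a double bond. In the alkene, C1 is the carbon bearing the two methyl groups and C8 is the methylene end. In the sulfenamide, N5 bears the former H8, the sulfonyl group and S6. Barriers are heights above the reactant at its lowest located minimum; barriers are told in electronic energy, at B3LYP-D3(BJ)/def2-SVP; a solvent model enters by single points alone, on the geometries optimised in the gas phase. This step has a barrier of 19.9 kcal/mol in the gas phase and one of 21.0 kcal/mol in a conductor-like polarizable continuum model of toluene: a change of +1.1 kcal/mol. Among the steps counted for the class, 75 in all, the median of the shifts is +1.7 kcal/mol, and +0.7 kcal/mol to +2.5 kcal/mol is the span of eight in ten; this step belongs to those counted and lies within that span. Should a further step of the class come up, the barrier in the gas phase plus 1.7 kcal/mol serves as the estimate of the one in the conductor-like model of toluene; the margin on that is 1.0 kcal/mol (so far does the span reach from its median); no error of a continuum model is in that margin, only the spread of the shift; more than half of the median shift is margin here (1.0 kcal/mol of 1.7 kcal/mol): the direction carries to a further step, the size much less so. This step's barrier by the rule is 19.9 kcal/mol plus 1.7 kcal/mol, which is 21.6 kcal/mol; the barrier computed in the conductor-like model of toluene is 21.0 kcal/mol; the two lie 0.6 kcal/mol apart, inside the margin; had nothing been added, 1.1 kcal/mol would lie between the two. On the same geometries the more reliable ωB97M-V/def2-TZVP gives this step a gas-phase barrier of 32.9 kcal/mol.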